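Which bonds change in the two reactions drawn next, and what does the calculation give for the climb of each? `O=C1C[CH2:11][C@@H:1]1[OH:3]>>O=C(C[CH3:11])[CH:1]=[O:3]` is the first reaction, and `C=[C:7](C/[C:5](C)=[CH:10]/N)[O:4]N>>C=[C:7]1C[C@@:5]1(C)[C@H:10](N)[O:4]N` is the second reaction.

The first reaction takes in a single molecule, `O=C1C[CH2:11][C@@H:1]1[OH:3]`. It is a four-membered ring of carbon atoms. One ring carbon carries a ketone group. The carbon beside it, C1, carries a hydroxy group and one hydrogen of its own. On the other side of the ketone carbon lies a methylene group, and next to that comes C11, a second methylene group, which is bonded to C1 and completes the ring. The hydroxy group consists of O3 and H3. Counted off the drawing, the molecule has five hydrogens on carbon and one on oxygen.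

Three bonds are at stake in the first reaction, and a fourth changes its order. C1-C11 breaks, and the four-membered ring is gone. O3-H3 breaks as well. C11-H3 forms, and the methylene group at C11 becomes a methyl group at the end of a chain. O3-C1 rises to a double bond, and C1, which keeps its own hydrogen, becomes the carbon of an aldehyde group. H3 thus leaves oxygen and arrives on carbon, on the atom that has been cut from C1. The product, `[CH3:11]CC(=O)[CH:1]=[O:3]`, is an open chain of four carbons: a methyl group, a methylene group, the ketone carbon and the aldehyde carbon. The ketone group of the reactant is still there and now stands right beside the aldehyde group. Gone at the end are the ring and the hydroxy group; new at the end are the methyl group and the aldehyde group. C1, C11, H3 and O3 are the reacting atoms, and at the transition state they form a ring of four atoms. All of these changes belong to one step, from the hydroxy ring to the open chain.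

All barriers here stand at ωB97M-V/def2-TZVP on geometries from B3LYP-D3(BJ)/def2-SVP in the gas phase; each barrier is counted from the minimum at the reactant end of the path. Temperature 298.15 K; zero-point and thermal terms from a frequency calculation at B3LYP-D3(BJ)/def2-SVP. The barrier of the first reaction, kind by kind, in kcal/mol: 81.5 (electronic energy), 76.8 (with zero-point energy), 76.7 (enthalpy), 76.8 (free energy, harmonic, 1 atm), 77.0 (free energy, low modes after Grimme, 1 M).

The second reaction begins from an open chain, `C=[C:7](C/[C:5](C)=[CH:10]/N)[O:4]N`. At one end of the chain stands C7, which carries a terminal methylene group through a double bond. C7 also carries O4, and O4 is bonded in turn to an amino group. A methylene group links C7 to C5. C5 carries a methyl group and is joined by a double bond to C10. C10 carries one hydrogen and a second amino group. The molecule thus has two carbon-carbon double bonds with one methylene group between them, and one of its nitrogens sits on oxygen while the other sits on carbon. On the drawing it has eight hydrogens on carbon and four on nitrogen.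

Two bonds form in the second reaction and one breaks. C7-O4 breaks. C10-O4 forms, and the oxygen with its amino group has passed from C7 to C10. C7-C5 forms. C5-C10 drops to a single bond. Every bond to hydrogen in the reactant is still there in the product, `C=[C:7]1C[C@@:5]1(C)[C@H:10](N)[O:4]N`. That product holds a three-membered ring of carbon atoms: C7, C5 and the methylene group that linked them. The terminal methylene group stays on C7 through its double bond and now stands outside the ring. C5 ends up bonded to four carbons, namely C7, the ring methylene group, the methyl group and C10. C10 ends up bonded to C5, O4, the amino nitrogen and its hydrogen, and both C5 and C10 carry a stereo mark in the drawing of the product. New at the end are the ring and the carbon-oxygen bond at C10; gone are the open chain and the double bond between C5 and C10. C7, C5, C10 and O4 are the reacting atoms, and at the transition state they form a ring of four atoms. These changes too belong to one step, from the open chain to the ring.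

The barrier of the second reaction, kind by kind, in kcal/mol: 80.2 (electronic energy), 77.5 (with zero-point energy), 77.2 (enthalpy), 78.6 (free energy, harmonic, 1 atm), 78.2 (free energy, low modes after Grimme, 1 M).

With both drawings in view, in the first reaction a hydrogen is among the atoms whose bonds form or break, in the second reaction none is; both start from one molecule and end as one; the two are paired because their electronic barriers lie within 5.0 kcal/mol, their heavy atoms within three, they share no molecule and are not of one class. The first reaction opens a ring and ends as a chain, while the second reaction begins as a chain and ends with a ring. The first reaction ends with a new carbon-oxygen double bond, and the second reaction ends with one carbon-carbon double bond in place of two. The first molecule is built from four carbons and two oxygens; the second is built from six carbons, one oxygen and two nitrogens.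

Moving the standard state from 1 atm to 1 M leaves both free-energy barriers as they are: in each reaction one species goes in and one saddle point comes out. The low modes' treatment after Grimme moves the first reaction's barrier by about +0.1 and the second's by about -0.4 kcal/mol in the last step, apart from the standard state.

In electronic energy the first reaction's barrier is the higher by 1.3 kcal/mol; in free energy (low modes after Grimme, 1 M) the second reaction's is, by 1.2 kcal/mol: the order has turned round. Step by step, the first reaction's barrier less the second's changes by -2.0 with zero-point energy, by +0.2 on the way to enthalpy, by -1.3 on the way to free energy and by +0.6 kcal/mol in the last step: together -2.5 kcal/mol, from +1.3 kcal/mol in electronic energy to -1.2 kcal/mol in free energy (low modes after Grimme, 1 M); a plus raises the first reaction's barrier against the second's. No other step moves the gap as far as zero-point energy does; among pairs of this kind (a hydrogen at the changing bonds in one reaction alone; both from one molecule to one) drawn as this one is, computed alike, in which one step leads at all, it is that step in 74 of every 100; what zero-point energy gives, the last step takes back in part. Zero-point energy shifts the first reaction's barrier by -4.7 and the second reaction's by -2.7 kcal/mol; 2.0 kcal/mol lies between the two steps, and the lower one is the first reaction's.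

O3-H3 sits in the hydroxy group on C1, at the ring carbon beside the ketone carbon of the four-membered ring. Across the two drawings, the first reaction has six modes above 2,500 cm-1 in the reactant and five at the saddle point; the second has twelve and twelve; in both the first count equals the number of bonds to hydrogen atoms; O3-H3, the one bond to hydrogen that breaks in the first reaction, stands beside one such mode that is missing at its saddle point; the second reaction has no bond to hydrogen that breaks and keeps every such mode. Split into stretches of bonds to hydrogen and everything else, the first reaction's zero-point step has -5.6 from the modes above 2,500 cm-1 and +0.9 kcal/mol from all other modes together, the second's +0.2 and -2.9 kcal/mol: the part of the modes above 2,500 cm-1 is the lower in the first reaction, by 5.8 kcal/mol. For the two reactions drawn above, as in 79 of 100 pairs of this kind, the reaction with a hydrogen among the atoms whose bonds form or break has the lower zero-point step; this share is counted over all pairs of the kind, and asks only which zero-point step is the lower. Stretches of bonds to hydrogen make up the modes above 2,500 cm-1; the first reaction's saddle point has one such stretch fewer than the reactant, that of the bond to hydrogen that breaks, and that stretch's zero-point energy comes off the barrier; all other modes together take back 3.8 kcal/mol of the 5.8 kcal/mol that the modes above 2,500 cm-1 put between the two zero-point steps.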